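What changes between the atoms of this molecule in this step, and how high is its barrier?

Let us begin with the groups on the reacting atoms, in the reaction as drawn: `C[Si:6](C)(C)[C:1](c1ccc(Cl)cc1)=[O:7]>>C[Si:6](C)(C)[O:7][C:1]c1ccc(Cl)cc1`. The silicon atom Si6 carries three methyl groups, and its fourth bond goes to the carbonyl carbon C1. Besides Si6, C1 bears a benzene ring and a double bond to the oxygen O7. That ring has six carbons, and a chlorine stands on the ring carbon opposite the one attached to C1. O7 is bound to C1 alone. As drawn, from left to right, this step is a 1,2-shift of silicon from carbon to oxygen in an acylsilane.

Now take the changes bond by bond, and keep your eye on three atoms: Si6, C1 and O7. Si6 and O7 both sit on C1 in the reactant, so the two atoms that become partners are already neighbours of the same carbon. Si6-O7 forms. Si6-C1 breaks. C1-O7 drops to a single bond. The three methyl groups stay on the silicon throughout, and the chlorinated ring stays on C1, so neither group changes any of its bonds as drawn. Both sides hold the same atoms, and neither side carries a formal charge. What is new in the product, `C[Si:6](C)(C)[O:7][C:1]c1ccc(Cl)cc1`, is the silicon-oxygen bond, which gives an oxygen bridging silicon and carbon, and a carbon C1 that now bears two groups, the ring and O7.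

Barriers from the reactant at its lowest located minimum, in electronic energy, in the gas phase, on geometries optimised at B3LYP-D3(BJ)/def2-SVP. 35.2 kcal/mol at B3LYP-D3(BJ)/def2-SVP, 31.8 kcal/mol at B3LYP-D3(BJ)/def2-TZVP: this step's barrier moves by -3.4 kcal/mol between the two. The 81 steps of its class computed alike show -3.6 kcal/mol in the median for that change, eight of ten between -4.1 kcal/mol and -3.2 kcal/mol: this step lies inside that span. The barrier at B3LYP-D3(BJ)/def2-SVP with the class's median added came within 0.5 kcal/mol of the barrier at B3LYP-D3(BJ)/def2-TZVP in eight of ten or more of these steps: allow for as much on a next step of the class. On this step itself 35.2 kcal/mol with the median added gives 31.6 kcal/mol, 0.2 kcal/mol from the 31.8 kcal/mol at B3LYP-D3(BJ)/def2-TZVP: within that allowance; taken as it is, the barrier at B3LYP-D3(BJ)/def2-SVP misses that at B3LYP-D3(BJ)/def2-TZVP by 3.4 kcal/mol; this step is itself among the 81 steps counted.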